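The bonds to be made and broken in `C[C:8]1(C)[O:4][CH:5]=[C:1]1C1OCCO1>>C[C:8](C)=[C:1](C1OCCO1)[CH:5]=[O:4]` are quickly named: O4-C8 breaks, and no bond between separate atoms has to be made. The reactant holds a ring of four atoms. In that ring, O4 links C8 to C5, C8 bears two methyl groups, C5 carries one hydrogen, and C1 bears the five-membered ring with two oxygens. The remaining changes lie in bonds already present in the drawing: O4-C5 rises to a double bond, C1-C8 rises to a double bond, and C5-C1 drops to a single bond.

The step drawn here, read from left to right, is a four-electron ring opening of a 2H-oxete.

How high is the saddle point between these two structures? What happens to that height when the kind of energy changes, and from which starting point is it counted?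

A convention comes ahead of any height: unless something else is named, an energy here is an electronic energy at ωB97M-V/def2-TZVP on geometries from B3LYP-D3(BJ)/def2-SVP in the gas phase and a barrier is counted from the reactant at its lowest located minimum. The climb to the saddle point comes out as a 26.8 kcal/mol barrier in electronic energy above the reactant at its lowest located minimum at ωB97M-V/def2-TZVP//B3LYP-D3(BJ)/def2-SVP in the gas phase.

Zero-point energy is the next term to enter, and with it the calculation arrives at a 24.9 kcal/mol barrier in electronic energy with zero-point energy above the reactant at its lowest located minimum at ωB97M-V/def2-TZVP//B3LYP-D3(BJ)/def2-SVP in the gas phase. Enthalpy brings a 25.0 kcal/mol barrier in enthalpy above the reactant at its lowest located minimum at ωB97M-V/def2-TZVP//B3LYP-D3(BJ)/def2-SVP in the gas phase. Free energy is the next kind, and here the saddle point stands behind a 24.7 kcal/mol barrier in free energy (harmonic, 1 atm) above the reactant at its lowest located minimum at ωB97M-V/def2-TZVP//B3LYP-D3(BJ)/def2-SVP in the gas phase. For the same change of kind, the barrier, counted from the reactant at its lowest located minimum, falls by 2.1 kcal/mol when free energy (harmonic, 1 atm) takes the place of electronic energy at B3LYP-D3(BJ)/def2-SVP in the gas phase. The treatment of the low modes is a further choice, and it yields a 24.8 kcal/mol barrier in free energy (low modes after Grimme, 1 atm) above the reactant at its lowest located minimum at ωB97M-V/def2-TZVP//B3LYP-D3(BJ)/def2-SVP in the gas phase.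

The standard state of a free energy for dissolved species is the reference concentration to which every species is referred, a fixed amount of substance per volume in place of a fixed gas pressure. With that reference, the harmonic treatment yields a 24.7 kcal/mol barrier in free energy (harmonic, 1 M) above the reactant at its lowest located minimum at ωB97M-V/def2-TZVP//B3LYP-D3(BJ)/def2-SVP in the gas phase. The treatment of the low modes then comes to a 24.8 kcal/mol barrier in free energy (low modes after Grimme, 1 M) above the reactant at its lowest located minimum at ωB97M-V/def2-TZVP//B3LYP-D3(BJ)/def2-SVP in the gas phase.

From where is the barrier counted? One molecule enters the step. The path itself has a reactant end, which is a starting point of its own, and the count from there comes to a 26.8 kcal/mol barrier in electronic energy above the minimum at the reactant end of the path at ωB97M-V/def2-TZVP//B3LYP-D3(BJ)/def2-SVP in the gas phase.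

Where does the step lead? The ring of four atoms is open in `C[C:8](C)=[C:1]([CH:5]=[O:4])C1OCCO1`, where the carbon with the two methyl groups is doubly bonded to C1 and C5 is the carbon of an aldehyde group. The step carries a -21.6 kcal/mol reaction energy in electronic energy between the minima at the two ends of the path at B3LYP-D3(BJ)/def2-SVP in the gas phase. The step also carries a -17.4 kcal/mol reaction energy in electronic energy between the minima at the two ends of the path at ωB97M-V/def2-TZVP//B3LYP-D3(BJ)/def2-SVP in the gas phase.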